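Notes to self, blind forecast first and numbers after. The forecaster could see the structures, the bonds that change, the level, the medium and what was asked; it could see no number of the calculation.

The step as drawn: `CS[C:2](=[S:1])[O:3][CH2:4][C@H:5](C)C(C)=O>>CS[C:2]([SH:1])=[O:3].CC(=O)[C:5](C)=[CH2:4]`.

The step drawn here, read from left to right, is a Chugaev elimination.

Reading the left side, `CS[C:2](=[S:1])[O:3][CH2:4][C@H:5](C)C(C)=O`, atom by atom: C2 carries the methylthio group, the thiocarbonyl sulfur S1 and O3. O3 is joined to the methylene carbon C4, and C4 is joined to C5. C5 bears a methyl group, an acetyl group and H5. The right side has two molecules. In `CS[C:2](=[O:3])[SH:1]`, the former H5 sits on S1 and O3 is now a carbonyl oxygen on C2. In `[CH2:4]=[C:5](C)C(C)=O`, C4 is a methylene end, double-bonded to C5, and the acetyl group is still in place.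

So the drawing demands this much: H5-S1 forms, while H5-C5 and C4-O3 break. C5-C4 rises to a double bond, O3-C2 rises to a double bond, and C2-S1 drops to a single bond. For all the talk of bond change below, bond orders are Wiberg bond orders in the IAO basis and charges are IAO charges, at B3LYP-D3(BJ)/def2-SVP.

Now the forecaster's line of thought. The forecaster pictured S1 reaching over to H5 through a cyclic arrangement of six atoms with no intermediate. It reasoned that the acetyl group on C5 would make H5 more acidic and would take up carbanion character at C5. It expected this to bring the barrier down compared with a plain alkyl case, and it guessed a free-energy figure on that footing. The forecaster judged sulfur large and soft and reasoned that H5 would stand roughly midway in bond-order progress yet geometrically closer to C5. The forecaster guessed a length for H5-C5 and one for H5-S1, and it concluded that the transition state would be central.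

Now the calculation, starting with the convention: what follows is free energy (low modes after Grimme, 1 M) at PBE0-D3(BJ)/def2-SVP on geometries from B3LYP-D3(BJ)/def2-SVP in the gas phase wherever nothing else is named, with each barrier counted from the reactant at its lowest located minimum.

The climb to the saddle point comes out as a 32.4 kcal/mol barrier in free energy (low modes after Grimme, 1 M) above the reactant at its lowest located minimum at PBE0-D3(BJ)/def2-SVP//B3LYP-D3(BJ)/def2-SVP in the gas phase.

The blind forecast of 32.0 kcal/mol for the barrier in free energy (low modes after Grimme, 1 M) above the reactant at its lowest located minimum at PBE0-D3(BJ)/def2-SVP//B3LYP-D3(BJ)/def2-SVP in the gas phase came out 0.4 kcal/mol too low, which counts as a hit.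

Across the whole step, the balance comes to a reaction energy of -1.9 kcal/mol in free energy (low modes after Grimme, 1 M) between the separate, relaxed molecules of the two sides at PBE0-D3(BJ)/def2-SVP//B3LYP-D3(BJ)/def2-SVP in the gas phase.

Next, the hydrogen in transit. Its carbon end opens with an H5-C5 distance of 1.11 Å at the reactant end of the path, and then comes an H5-C5 distance of 1.28 Å at the transition state.

The forecast of 1.38 Å for H5-C5 came out 0.10 Å too long, which counts as a hit.

The sulfur end of the transfer closes with an H5-S1 distance of 1.35 Å at the product end of the path, set against an H5-S1 distance of 1.75 Å at the transition state.

The forecast of 1.66 Å for H5-S1 came out 0.09 Å too short, which counts as a hit.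

The carbon-oxygen bond that breaks goes from a C4-O3 distance of 1.44 Å at the reactant end of the path to a C4-O3 distance of 1.99 Å at the transition state.

Lengths only go so far, so on to bonding at the saddle point. The transition state carries a bond order of 0.36 for H5-S1, a bond order of 0.51 for H5-C5 and a bond order of 0.37 for C4-O3. The bond order of H5-C5 at the transition state, 0.51, is larger than that of C4-O3, 0.37. Around the rest of the ring, the same structure has a bond order of 1.29 for C5-C4 at the transition state, a bond order of 1.50 for O3-C2 and a bond order of 1.29 for C2-S1.

Two charges are worth writing down as pairs. The oxygen that leaves C4 appears as O3 with a charge of -0.30 e at the reactant end of the path, then as O3 with a charge of -0.40 e at the transition state. The sulfur that takes up the hydrogen appears as S1 with a charge of -0.20 e at the reactant end of the path, then as S1 with a charge of -0.17 e at the transition state.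

Last question for these notes: how far has each bond come by the saddle point? H5-S1 has made 38% of its change in bond order, and H5-C5 has made 43% of its change in bond order. C4-O3 has made 59% of its change in bond order. At the transition state, H5-C5 is less advanced than C4-O3. Along the path H5-C5 and H5-S1 change together, and the path runs in one stage. On average the three forming and breaking bonds stand at 47% of their change in bond order at the transition state.

The blind forecast that the transition state would be central holds: the transition state is central.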